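`C[C:8]1=[CH:6][CH:9]=[CH:1]C1.FC(F)(F)[CH:3]=[O:4]`

Six atoms make up the ring in which the bonds change at the saddle point: C1, C9, C6 and C8 of the diene `CC1=CC=CC1`, and C3 and O4 of the aldehyde `O=CC(F)(F)F`. With labels the whole step is `C[C:8]1=[CH:6][CH:9]=[CH:1]C1.FC(F)(F)[CH:3]=[O:4]>>C[C@:8]12C[C@H:1]([CH:9]=[CH:6]1)[C@H:3](C(F)(F)F)[O:4]2`. C8 carries the methyl group and C3 carries the trifluoromethyl group. Two bonds form: C1-C3 forms between the unsubstituted end of the diene and the aldehyde carbon, and C8-O4 forms between the methyl-bearing end and the oxygen. Within the diene, C1-C9 drops to a single bond and C6-C8 drops to a single bond, while C9-C6 rises to a double bond. On the aldehyde side, C3-O4 drops to a single bond. The product `C[C@@]12C=C[C@@H](C1)[C@H](C(F)(F)F)O2` is a bicyclic ether that keeps one alkene, and the approach in the calculation is endo.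

The saddle point and the minima on both sides were optimised at B3LYP-D3(BJ)/def2-SVP in the gas phase. The other two levels are single points on those same geometries. A chemist who reads a barrier for this step in a paper reads it at some level. How does the number change when the basis set is exchanged? How does it change when the other functional is used with the original basis set? And how high is the barrier at each of the three?

To keep the bookkeeping straight, energies are given in electronic energy at B3LYP-D3(BJ)/def2-SVP in the gas phase, unless something else is named, and a barrier is counted from the separated molecules.

Take the exchange of basis set to begin with: in electronic energy in the gas phase, the change from B3LYP-D3(BJ)/def2-SVP to B3LYP-D3(BJ)/6-31G(d)//B3LYP-D3(BJ)/def2-SVP moves the barrier, counted from the separated molecules, by 0.7 kcal/mol, which counts as about the same. Next comes the second single point, where in electronic energy in the gas phase, the change from B3LYP-D3(BJ)/def2-SVP to PBE0-D3(BJ)/def2-SVP//B3LYP-D3(BJ)/def2-SVP lowers the barrier, counted from the separated molecules, by 2.7 kcal/mol.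

Now the barriers themselves, level by level. The optimisation level has a barrier in electronic energy above the separated molecules at B3LYP-D3(BJ)/def2-SVP in the gas phase that comes to 2.8 kcal/mol. The single point with the other basis set shows a barrier in electronic energy above the separated molecules at B3LYP-D3(BJ)/6-31G(d)//B3LYP-D3(BJ)/def2-SVP in the gas phase that comes to 2.1 kcal/mol. The remaining single point yields a barrier in electronic energy above the separated molecules at PBE0-D3(BJ)/def2-SVP//B3LYP-D3(BJ)/def2-SVP in the gas phase that comes to 0.1 kcal/mol.

What does the step give back once both new bonds are made? For the geometry's own level the calculation finds a reaction energy in electronic energy between the separate, relaxed molecules of the two sides at B3LYP-D3(BJ)/def2-SVP in the gas phase that comes to -20.1 kcal/mol. With the basis set exchanged there is a reaction energy in electronic energy between the separate, relaxed molecules of the two sides at B3LYP-D3(BJ)/6-31G(d)//B3LYP-D3(BJ)/def2-SVP in the gas phase that comes to -20.5 kcal/mol. The third entry is a reaction energy in electronic energy between the separate, relaxed molecules of the two sides at PBE0-D3(BJ)/def2-SVP//B3LYP-D3(BJ)/def2-SVP in the gas phase that comes to -28.4 kcal/mol.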